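`C[CH:9]=[C:6]=O.Clc1ccccc1[CH:7]=[O:3]>>C[C@@H:9]1[C:6](=O)[O:3][C@H:7]1c1ccccc1Cl`

`C[CH:9]=[C:6]=O.Fc1cc(F)cc([CH:7]=[O:3])c1>>C[C@H:9]1[C:6](=O)[O:3][C@@H:7]1c1cc(F)cc(F)c1`

The two reactions drawn here belong to one class: read from left to right, each is a [2+2] cycloaddition of a ketene with a carbonyl compound to a beta-lactone.

The single change between the two structures is the aryl group on C7. In the 2-chlorophenyl member, this group is a benzene ring with one chlorine, placed on the ring carbon next to the carbon attached to C7. In the 3,5-difluorophenyl member, it is a benzene ring with two fluorines, each placed two ring bonds from the carbon attached to C7. The aryl group stands directly on C7, an atom that gains a bond, whereas each halogen is attached to the ring and to no reacting atom. The ketene partner is the same in both members: C9 bears a methyl group and one hydrogen and is double-bonded to C6, which is double-bonded to its oxygen. In each aldehyde, C7 bears one hydrogen and the aryl group and is double-bonded to O3. Two bonds form, C9-C7 and C6-O3. C9-C6 drops to a single bond, and C7-O3 drops to a single bond. Each product is a four-membered ring of C9, C6, O3 and C7, with the methyl group on C9, the aryl group on C7 and a carbonyl oxygen on C6.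

No structure is optimised anew for either level: the geometries are those of B3LYP-D3(BJ)/def2-SVP; a gap is called only where it is larger than 1.0 kcal/mol; either member's barrier starts from the separated molecules; every barrier below is an electronic energy in the gas phase.

The 2-chlorophenyl member's barrier stands at 14.8 kcal/mol and the 3,5-difluorophenyl member's at 16.1 kcal/mol at B3LYP-D3(BJ)/def2-SVP; between the two lies a gap of 1.3 kcal/mol, the 2-chlorophenyl member being the lower.

At ωB97M-V/def2-TZVP, the 2-chlorophenyl member has a barrier of 21.6 kcal/mol and the 3,5-difluorophenyl member one of 22.7 kcal/mol; the 2-chlorophenyl member's is the lower by 1.1 kcal/mol.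

Set against B3LYP-D3(BJ)/def2-SVP, ωB97M-V/def2-TZVP moves the 2-chlorophenyl member's barrier by +6.8 kcal/mol and the 3,5-difluorophenyl member's by +6.6 kcal/mol; with its sign, as the 3,5-difluorophenyl member's barrier less the 2-chlorophenyl member's, the gap reads +1.3 kcal/mol and then +1.1 kcal/mol: a move of 0.2 kcal/mol.

Over 461 counted pairs, made of 357 reactions of this class, the same change of level moves a barrier by 4.7 kcal/mol in the median and a pair's gap by 0.7 kcal/mol, sizes without sign; eight of ten gaps move by 1.5 kcal/mol or less; of the 338 pairs whose gap is called at B3LYP-D3(BJ)/def2-SVP, the order at ωB97M-V/def2-TZVP is the same in 306, the reverse in 4 and too close to call in 28; this pair is one of those counted.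

If a further pair of this class is in question, the gap at ωB97M-V/def2-TZVP is usually found within 1.5 kcal/mol of the gap at B3LYP-D3(BJ)/def2-SVP; a barrier by itself moves by 4.7 kcal/mol in the median, at least twice as far as a gap (0.7 kcal/mol); how true either level is lies outside these numbers.

For this pair the gap's move is 0.2 kcal/mol: within the 1.5 kcal/mol that covers eight cases of ten; the order of the two holds, with the 2-chlorophenyl member the lower at B3LYP-D3(BJ)/def2-SVP as at ωB97M-V/def2-TZVP.

How often such an estimate holds was counted on some computed cases of the class; for further cases it may hold less often.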